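The drawn reaction `O=c1o[cH:6][cH:4][cH:5][c:8]1Cl.CC(C)(C)[C:9]#[CH:1]>>CC(C)(C)[C:9]1=[CH:1][C@@H:6]2OC(=O)[C@@:8]1(Cl)[CH:5]=[CH:4]2` joins the ring `O=c1o[cH:6][cH:4][cH:5][c:8]1Cl` to the alkyne `[CH:1]#[C:9]C(C)(C)C`. In the ring, C8 carries the chlorine and stands next to the lactone carbonyl carbon, while C6 stands next to the ring oxygen and carries a hydrogen. In the alkyne, C9 carries the tert-butyl group and C1 carries a hydrogen. Two bonds form, C8-C9 and C6-C1, and the product is the bridged lactone `CC(C)(C)[C:9]1=[CH:1][C@H:6]2[CH:4]=[CH:5][C@:8]1(Cl)C(=O)O2`. The second member of the pair has the same ring and a hydrogen on C9 in place of the tert-butyl group, with the alkyne `[CH:9]#[CH:1]` as partner. The one change sits on C9, an atom that gains a bond, and the partner of C9 in that bond is the chlorine-bearing C8.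

From these structures the forecaster reasoned that the tert-butyl group on C9 would come up against the chlorine and the ring carbonyl at C8. The forecaster judged that this contact would slow the cycloaddition. It thought that the weak donor effect of the group would help the alkyne only slightly and that the contact would outweigh it. For acetylene it expected no such contact and a lower barrier for the hydrogen member. The forecaster also guessed a figure for the gap between the two barriers.

The level is ωB97M-V/def2-TZVP//B3LYP-D3(BJ)/def2-SVP in the gas phase and the energies are given in electronic energy, unless something else is named; a barrier is counted from the separated molecules. The blind forecast that the hydrogen member would have the lower barrier holds: the barrier in electronic energy above the separated molecules at ωB97M-V/def2-TZVP//B3LYP-D3(BJ)/def2-SVP in the gas phase for the tert-butyl member, 24.4 kcal/mol, is higher than that for the hydrogen member, 21.9 kcal/mol. On the size of the difference, the blind forecast of 3.0 kcal/mol for the gap by which the hydrogen member would lie below the other, both barriers taken in electronic energy above the separated molecules at ωB97M-V/def2-TZVP//B3LYP-D3(BJ)/def2-SVP in the gas phase, came out 0.5 kcal/mol too large, which counts as a hit. For the one change on C9, the barrier in electronic energy above the separated molecules at ωB97M-V/def2-TZVP//B3LYP-D3(BJ)/def2-SVP in the gas phase of the tert-butyl member lies 2.5 kcal/mol above that of the hydrogen member.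

The transition states come next. The bond to ask about at once is C8-C9, the one that ends on the changed carbon. C8-C9 at the transition state of the tert-butyl member, 2.71 Å, is longer than that bond at the transition state of the hydrogen member, 2.28 Å. The bond orders are of Wiberg's kind, in the IAO basis, at B3LYP-D3(BJ)/def2-SVP. Measured on these, the share of its change in bond order that C8-C9 has made at the transition state of the hydrogen member, 31%, is larger than that at the transition state of the tert-butyl member, 21%. The other new bond, C6-C1, joins the ring carbon beside oxygen to the alkyne carbon that carries a hydrogen in both members. C6-C1 at the transition state of the hydrogen member, 2.14 Å, is longer than that bond at the transition state of the tert-butyl member, 1.96 Å. In bond order, the share of its change in bond order that C6-C1 has made at the transition state of the tert-butyl member, 47%, is larger than that at the transition state of the hydrogen member, 38%. Within each member, the two new bonds stand side by side: C8-C9 at the transition state of the hydrogen member, 2.28 Å, is longer than C6-C1, 2.14 Å, and C8-C9 at the transition state of the tert-butyl member, 2.71 Å, is longer than C6-C1, 1.96 Å. At the transition state of the tert-butyl member, C6-C1 is further along than C8-C9. As for the place on the path, the transition state is early in both members. At the product end of the step, the reaction energy in electronic energy between the separate, relaxed molecules of the two sides at ωB97M-V/def2-TZVP//B3LYP-D3(BJ)/def2-SVP in the gas phase for the tert-butyl member, -35.0 kcal/mol, is higher than that for the hydrogen member, -39.1 kcal/mol.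

Which C6-C1 distance at the transition state goes with the lower barrier in this pair? In this pair the lower barrier in electronic energy above the separated molecules at ωB97M-V/def2-TZVP//B3LYP-D3(BJ)/def2-SVP in the gas phase goes with the longer C6-C1 distance at the transition state.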